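`[Pd:2]<-1(<-[CH2:3]=[CH2:1]1)([Br:6])(<-[P:4](C1CCCCC1)(C1CCCCC1)C1CCCCC1)[c:5]1c(ccc(NC(c2noc(Cc3ccccc3)c2)=O)c1)F`

Next to Pd2 sit the groups your question is about: an ethene held side-on through C3 and C1, and an aryl ring bonded through C5. You asked what these partners do to each other, and the answer starts with the drawing: `[Pd:2]<-1(<-[CH2:3]=[CH2:1]1)([Br:6])(<-[P:4](C1CCCCC1)(C1CCCCC1)C1CCCCC1)[c:5]1c(ccc(NC(c2noc(Cc3ccccc3)c2)=O)c1)F>>[Pd:2]1(<-[P:4](C2CCCCC2)(C2CCCCC2)C2CCCCC2)([Br:6])<-[c:5]2([CH2:1][CH2:3]1)c(ccc(c2)NC(c1noc(c1)Cc1ccccc1)=O)F`. The ligands of Pd2 at the start include tricyclohexylphosphine and bromide. The aryl ring has a fluorine on the carbon beside C5, and elsewhere on that ring sits the nitrogen of an amide. The carbonyl carbon of this amide is bonded to an isoxazole ring, which in turn bears a benzyl group. These outer groups stay as drawn from start to end, and the labels mark the atoms at the metal. In kind, the step is an insertion of an alkene into a bond between palladium and an aryl carbon. In the drawing C5-C1 forms while Pd2-C1 breaks, Pd2-C5 loosens, C3-C1 drops from a double to a single bond and Pd2-C3 turns from a dative into a single bond. The energies and coordinates rest on OrbMol v2 (a neural network potential). In the end drawing a ring closes through Pd2, C3, C1 and C5, with the ethene carbons now forming a chain between the metal and the aryl carbon.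

The drawing leaves some matters open, and each is worth asking before reading any length. Does the ethene have to turn before it can meet the aryl carbon? The alkene starts in the plane of the other ligands, so no turn from an upright form is in the barrier. Which groups stand across the metal from each other, and were other arrangements tried? At the start C5 stands across Pd2 from Br6, at the end C3 from P4, and no rearranged form was computed. What becomes of C5 on the metal once it is bonded to C1? At the end C5 still fills a site on Pd2, and the drawing gives this looser hold as an arrow.

Now follow the atoms through the three points. How far does C1 travel to reach C5? C5-C1 passes from 2.69 Å in the first minimum to 1.90 Å at the transition state and to 1.52 Å in the second minimum. What happens to the bond between the ethene carbons along the way? At the saddle point C3-C1 comes to 1.43 Å; it is 1.35 Å in the first minimum and 1.51 Å in the second minimum. And the contacts with the metal? In the first minimum Pd2-C5 is 2.01 Å, at the saddle point 2.15 Å. Pd2-C1 is 2.41 Å in the first minimum, 2.39 Å in the transition state and 2.72 Å in the second minimum. Pd2-C3 is 2.07 Å at the saddle point and 2.02 Å in the second minimum. What do the groups that stay on the metal do meanwhile? Pd2-P4 stands at 2.39 Å at the transition state, against 2.30 Å in the first minimum and 2.49 Å in the second minimum. At the transition state Pd2-Br6 comes to 2.49 Å; it is 2.55 Å in the first minimum and 2.45 Å in the second minimum.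

OrbMol v2 imitates ωB97M-V/def2-TZVPD, and a small network taught at this level on similar steps corrected the electronic energies. That leaves the energies, read at the same three points. The zero is the first minimum, in gas-phase electronic energy. Reaching the transition state takes an 18.4 kcal/mol barrier. A single initial conformer underlies the barrier. The step ends 2.5 kcal/mol above its start.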